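Notes to self on one step, working from what is drawn: `OC[C@]1(C[C@@H](n2cnc3c([nH]c(nc32)N)=O)C[C@@H]1O)[C:8]#[CH:4].[N-:1]=[N+:5]=[N:9]c1ccc(cc1)OC>>COc1ccc(-[n:9]2[n:5][n:1][c:8]([cH:4]2)[C@]2(CO)C[C@H](C[C@@H]2O)n2c3nc([nH]c(=O)c3nc2)N)cc1`. On the left, the substrate carries a terminal alkyne: C8 is triple-bonded to C4, and C4 bears a hydrogen. C8 hangs on a quaternary carbon of the carbon ring, which also bears a hydroxymethyl group and stands next to a ring carbon with a hydroxyl group. Further round that ring, the bicyclic base is attached through a ring nitrogen. The anisyl azide has the chain N9, N5, N1, with N9 on the methoxy-bearing benzene ring and N1 at the open end. On the right, C4-N9 and C8-N1 are new bonds, and C4, C8, N1, N5 and N9 make up a ring. The rest of the substrate is drawn unchanged.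

The drawing shows a cycloaddition of an azide to a terminal alkyne that gives the 1,4-triazole.

The forecaster was given the drawings, the changing bonds, the method and what was asked, and no number. The forecaster judged the alkyne to be unactivated. It reasoned that a saturated substituent gave only weak inductive pull from the nearby oxygen groups, so the frontier orbital gap should stay large. It expected the para-methoxy group to raise the azide's donor orbital a little and to lower the barrier only slightly. The forecaster thought that distortion would be the main cost, with the azide bending away from linearity and the alkyne bending at both carbons. The forecaster reasoned that dispersion between the two molecules should offset some of the intrinsic barrier.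

The forecaster expected both forming bonds to be long. It reasoned that N1 carried substantial electron density and could approach C8 closely despite the group on that carbon. It expected N9 to be held back by its aryl group and by conjugation with the ring. So the forecaster expected C8-N1 to be a little shorter than C4-N9.

On the energies, counting starts at the separate molecules, in gas-phase electronic energy. A neural network potential named OrbMol v2 yielded both geometries and energies. The potential was trained to match ωB97M-V with def2-TZVPD. A small network taught on similar steps at the potential's target DFT level corrected both geometries and energies. This step has a 19.8 kcal/mol barrier. The blind forecast of 20.0 kcal/mol for the barrier was 0.2 kcal/mol too high. Overall it carries a reaction energy of -70.9 kcal/mol, between the isolated, relaxed molecules of both sides. The barrier is that of a single starting conformer.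

Now the geometry. GFN2-xTB gave charges and Wiberg bond orders. Inside the two reacting units, the saddle point has C4-C8 with a bond order of 2.56 at the transition state, N9-N5 with a bond order of 1.44 and N5-N1 with a bond order of 2.08.

Next, the two new bonds. The product has a C4-N9 length of 1.35 Å at the end of the path and a C8-N1 distance of 1.36 Å at the product end. The transition state shows C4-N9 with a bond order of 0.26 in the transition state and a C4-N9 distance of 2.11 Å at the transition state. The forecast of 2.20 Å for C4-N9 turned out 0.09 Å too long. On the C8 side, the computed structure has C8-N1 with a bond order of 0.27 and a C8-N1 distance of 2.15 Å at the saddle point. The guess of 2.10 Å for C8-N1 proved 0.05 Å too short.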